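Five atoms make up the ring in which the bonds change, and the labels in this reaction mark them: `[CH:8]#[N+:5][NH-:7].CC(C)(CC#N)[CH:9]=[O:2]>>CC(C)(CC#N)[C@H:9]1[NH:7][N:5]=[CH:8][O:2]1`. Three of the five, C8, N5 and N7, come from the linear chain `[CH:8]#[N+:5][NH-:7]`, where N5 carries a formal positive charge and N7 a formal negative one. The other two, C9 and O2, are the carbonyl group of `CC(C)([CH:9]=[O:2])CC#N`. The carbon chain on C9 ends in a cyano group, which stands outside the ring and is drawn alike on both sides.

Read across the arrow, two new bonds close the ring, C8-O2 and N7-C9. C8-N5 drops to a double bond, and O2-C9 drops to a single bond. The formal charges are gone in the product, `CC(C)(CC#N)[C@H:9]1[NH:7][N:5]=[CH:8][O:2]1`, a five-membered ring running C9, N7, N5, C8, O2. The step drawn here, read from left to right, is a 1,3-dipolar cycloaddition of a nitrile imine to a carbonyl group.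

How high is the saddle point on the way to that ring? Unless the sentence names something else, read every energy as electronic energy at ωB97M-V/def2-TZVP on geometries from B3LYP-D3(BJ)/def2-SVP in the gas phase and every barrier as measured from the separated molecules. For this step, the calculation gives a barrier of 5.1 kcal/mol in electronic energy above the separated molecules at ωB97M-V/def2-TZVP//B3LYP-D3(BJ)/def2-SVP in the gas phase.

From where is that climb counted? Taken from the complex, the same saddle point carries a barrier of 9.5 kcal/mol in electronic energy above the complex of the two partners at ωB97M-V/def2-TZVP//B3LYP-D3(BJ)/def2-SVP in the gas phase. How far apart do the two zeros lie at the level of the geometries themselves? Counted from the complex of the two partners the barrier in electronic energy at B3LYP-D3(BJ)/def2-SVP in the gas phase is 6.2 kcal/mol higher than counted from the separated molecules. The depth of the complex is no sharp number here: in a double-zeta basis close partners borrow each other's basis functions, and that lowers both the complex and the transition state by a few kcal/mol against the separated molecules.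

How far does the number move when the same structures meet other levels of theory? With the saddle point and the minima on both sides kept as optimised at B3LYP-D3(BJ)/def2-SVP, the barrier in electronic energy above the separated molecules in the gas phase comes to 3.3 kcal/mol at B3LYP-D3(BJ)/def2-SVP, 5.1 kcal/mol at PBE0-D3(BJ)/def2-TZVP, 6.2 kcal/mol at ωB97X-D/6-311+G(d,p) and 5.1 kcal/mol at ωB97M-V/def2-TZVP.

Each of two of these levels can also be set directly against the level of the geometries. Set against B3LYP-D3(BJ)/def2-SVP, PBE0-D3(BJ)/def2-TZVP//B3LYP-D3(BJ)/def2-SVP raises the barrier, counted from the separated molecules, by 1.8 kcal/mol; both barriers are in electronic energy in the gas phase. The next comparison takes the same form: set against B3LYP-D3(BJ)/def2-SVP, ωB97X-D/6-311+G(d,p)//B3LYP-D3(BJ)/def2-SVP raises the barrier, counted from the separated molecules, by 2.9 kcal/mol; both barriers are in electronic energy in the gas phase.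

Where does the step lead? Past the saddle point the path reaches the closed ring, with C9 bonded to both N7 and O2. The path ends with a reaction energy of -46.2 kcal/mol in electronic energy between the minima at the two ends of the path at B3LYP-D3(BJ)/def2-SVP in the gas phase. The calculation also has a reaction energy of -54.2 kcal/mol in electronic energy between the minima at the two ends of the path at ωB97M-V/def2-TZVP//B3LYP-D3(BJ)/def2-SVP in the gas phase.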